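I start with the drawn structures. `c1cc(O)cc(c1)/[CH:1]=[CH:7]/C(c1ccc(C)o1)=O.C1[CH:5]=[CH:2][CH:3]=[CH:8]1.FC(c1cc(NC(NC2CCCCC2)=S)cc(c1)C(F)(F)F)(F)F>>c1([C@@H:1]2[C@@H:7](C(=O)c3ccc(o3)C)[C@H:8]3[CH:3]=[CH:2][C@@H:5]2C3)cc(ccc1)O.FC(c1cc(cc(c1)NC(=S)NC1CCCCC1)C(F)(F)F)(F)F`. Three molecules stand on the left. The substrate has an alkene between C7 and C1. C7 carries the carbonyl group, and the carbonyl carbon carries a methylfuran ring. C1 carries a hydroxyphenyl ring. The cyclopentadiene has C5 and C8 at the ends of its diene, with C2 and C3 inside. The aryl cyclohexyl thiourea stands on both sides of the arrow as drawn.

I commit to the bonds. C1-C5 forms. C7-C8 forms. C7-C1 falls to a single bond. C5-C2 and C3-C8 drop to single bonds. C2-C3 becomes double. The drawing shows a Diels-Alder reaction of an unsaturated carbonyl compound with a thiourea beside it.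

Now I take up a blind forecast. The forecaster had the structures, the changing bonds, the method and what was asked, and no number. The forecaster assumed that the thiourea binds the carbonyl oxygen and makes the enone more electron-poor. The forecaster reasoned that the ketone polarises the alkene and that C1 is the electrophilic end. It reasoned that C5 should attack C1 first. The forecaster expected C1-C5 to be clearly shorter than C7-C8 at the transition state. It expected the binding of the thiourea to increase this imbalance. The forecaster argued that the hydroxyphenyl group on C1 should work against that to some extent because conjugation must be partly given up. It expected enolate character to build up on the acyl unit beside C7.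

The forecaster assumed that the molecules are pre-associated, so that the barrier should carry little of the cost of bringing them together. It reasoned from a simple enone with cyclopentadiene. The forecaster thought that the aryl group on C1 should cost conjugation and raise that barrier. It judged the electron-rich furyl ketone to be a weaker acceptor. It expected the thiourea to give part of that back.

How high is the step? The neural network potential OrbMol v2 yielded the geometries and energies. The potential was fitted to ωB97M-V/def2-TZVPD. Energies and geometries both carry a correction from a small network taught on similar steps at the potential's target DFT level. Counting starts at the reactant-side minimum, with gas-phase electronic energy; at the reactant end the molecules lie together as a single complex. Here I have a barrier of 19.6 kcal/mol. The blind forecast of 17.0 kcal/mol for the barrier lies 2.6 kcal/mol under the calculated value. For the whole step I write down an energy change of -20.5 kcal/mol between the minima at either end, where the products remain together as one complex. One arrangement and conformer of the partners was followed, and a lower one is not ruled out.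

Now the bonds. In the product I read C1-C5 measuring 1.58 Å at the end of the path, with C7-C8 measuring 1.57 Å at the product end of the path beside it. The Wiberg bond orders were computed with GFN2-xTB. The saddle point holds a C1-C5 bond order of 0.38 in the transition structure and a C7-C8 bond order of 0.25. The alkene of the substrate stands at a C7-C1 bond order of 1.39. The diene carbons give a C5-C2 bond order of 1.42, a C2-C3 bond order of 1.41 and a C3-C8 bond order of 1.48.

I commit to the lengths next. The computed structure shows C1-C5 measuring 2.10 Å at the saddle. The guess of 2.12 Å for C1-C5 is 0.02 Å longer than the calculated value. The forming bond on C7 comes with a C7-C8 distance of 2.30 Å in the transition structure. The guess of 2.50 Å for C7-C8 is 0.20 Å longer than the calculated value. Not drawn is a hydrogen bond at all three points, from a hydrogen on nitrogen of the aryl cyclohexyl thiourea to a carbonyl oxygen. Not drawn is a hydrogen bond at all three points, from another hydrogen on nitrogen of the aryl cyclohexyl thiourea to a carbonyl oxygen. The carbonyl group on the alkene lies under the diene (endo), and the other approach is not told here.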